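Which bonds change in the step `C[N:6](C)[C:2][CH2:9]C(F)(F)F>>C[N:6](C)/[CH:2]=[CH:9]/C(F)(F)F`, and what does its barrier tell about a further reaction of the same class?

A dimethylamino group sits on C2, and a trifluoromethyl group sits on the neighbouring carbon, C9. As drawn, from left to right, this step is a 1,2-shift of hydrogen in a singlet carbene.

The reactant, `C[N:6](C)[C:2][CH2:9]C(F)(F)F`, is a neutral open chain. C2 is the carbene centre: it has two neighbours, N6 and C9, and bears no hydrogen. N6 carries two methyl groups beside C2, which gives it three bonds to carbon. C9 has four neighbours: C2, the carbon of the trifluoromethyl group, H9 and a second hydrogen that has no label. The reacting atoms therefore lie on the short stretch of chain from N6 through C2 to C9, with H9 on its far end.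

The product is `C[N:6](C)/[CH:2]=[CH:9]/C(F)(F)F`. It holds the same atoms as the reactant, so nothing enters or leaves the step. No ring is drawn on either side, and neither side carries a formal charge. H9-C9 breaks, H9-C2 forms, and C9-C2 rises to a double bond. N6-C2 is drawn as a single bond on both sides.

C2 now bears N6 and the former H9 and is doubly bonded to C9, which bears the trifluoromethyl group and the unnamed hydrogen. The dimethylamino and trifluoromethyl groups are drawn trans across this new double bond.

The remaining bonds are the same on both sides as drawn: those from N6 to its two methyl groups, the three carbon-fluorine bonds, the bond from C9 to the trifluoromethyl carbon, and the bond from C9 to its unnamed hydrogen.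

Both barriers count from the reactant at its lowest located minimum, at B3LYP-D3(BJ)/def2-SVP, with geometries and harmonic frequencies of that level, as an ideal gas at 298.15 K and 1 atm; in this class one molecule passes through the saddle point. The Gibbs free energy of activation is the electronic barrier plus the changes in zero-point energy and thermal enthalpy, plus the entropy term, which is minus the temperature times the change in entropy. 31.6 kcal/mol in electronic energy, 29.9 kcal/mol in free energy: a correction of -1.7 kcal/mol. 117 reactions counted for the class: a median correction of -1.6 kcal/mol, four in five between -2.6 kcal/mol and -0.8 kcal/mol; here it lies inside that range. For a further reaction of the class: its electronic barrier less 1.6 kcal/mol, margin 1.0 kcal/mol: enough in at least four of five counted reactions. 31.6 kcal/mol less 1.6 kcal/mol leaves 30.0 kcal/mol; computed: 29.9 kcal/mol; the gap, 0.1 kcal/mol, lies inside the margin.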